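`N#Cc1ccc(/[C:2]([CH:9]=[CH2:8])=[CH:5]/[CH:3]=[CH:7]\[CH3:1])cc1`

The bonds at stake are H1-C1, which has to break, and H1-C8, which has to form, in `N#Cc1ccc(/[C:2]([CH:9]=[CH2:8])=[CH:5]/[CH:3]=[CH:7]\[CH3:1])cc1>>N#Cc1ccc([C:2](=[CH:9]/[CH3:8])/[CH:5]=[CH:3]\[CH:7]=[CH2:1])cc1`. H1 leaves the methyl end of the reactant at C1 and arrives at the methylene end at C8, and the path between those two carbons runs through C7, C3, C5, C2 and C9. The structures also demand a redrawing of the chain. C1-C7, C3-C5 and C2-C9 each rise to a double bond, while C7-C3, C5-C2 and C9-C8 each drop to a single bond. The aryl ring with its cyano group stays attached to C2 on both sides. As drawn, from left to right, this step is a [1,7]-sigmatropic hydrogen shift.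

The saddle point and the minima on both sides were optimised at B3LYP-D3(BJ)/def2-SVP in the gas phase, and each other level discussed here is a single point on those geometries. Two questions are open. How high is the barrier at the level that located the saddle point, and what do the single points give for that same saddle point? Throughout, energies are given in electronic energy at B3LYP-D3(BJ)/def2-SVP in the gas phase, unless something else is named, and a barrier is counted from the reactant at its lowest located minimum.

The calculation finds a 21.7 kcal/mol barrier in electronic energy above the reactant at its lowest located minimum at B3LYP-D3(BJ)/def2-SVP in the gas phase. What comes out at B3LYP/6-31G(d)? That single point yields a 24.9 kcal/mol barrier in electronic energy above the reactant at its lowest located minimum at B3LYP/6-31G(d)//B3LYP-D3(BJ)/def2-SVP in the gas phase. And at B3LYP-D3(BJ)/6-31G(d)? There the saddle point stands at a 22.8 kcal/mol barrier in electronic energy above the reactant at its lowest located minimum at B3LYP-D3(BJ)/6-31G(d)//B3LYP-D3(BJ)/def2-SVP in the gas phase.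

Now the reaction energies, for the same pair of isomers. The step as a whole carries a 1.4 kcal/mol reaction energy in electronic energy between the separate, relaxed molecules of the two sides at B3LYP-D3(BJ)/def2-SVP in the gas phase. The first single point yields a 2.4 kcal/mol reaction energy in electronic energy between the separate, relaxed molecules of the two sides at B3LYP/6-31G(d)//B3LYP-D3(BJ)/def2-SVP in the gas phase, and the second yields a 1.2 kcal/mol reaction energy in electronic energy between the separate, relaxed molecules of the two sides at B3LYP-D3(BJ)/6-31G(d)//B3LYP-D3(BJ)/def2-SVP in the gas phase.

Each single point can now be set against the level of the geometries, beginning with the barrier from the first of them. For that single point, going from B3LYP-D3(BJ)/def2-SVP to B3LYP/6-31G(d)//B3LYP-D3(BJ)/def2-SVP, in electronic energy in the gas phase, raises the barrier, counted from the reactant at its lowest located minimum, by 3.1 kcal/mol. For the second single point, going from B3LYP-D3(BJ)/def2-SVP to B3LYP-D3(BJ)/6-31G(d)//B3LYP-D3(BJ)/def2-SVP, in electronic energy in the gas phase, raises the barrier, counted from the reactant at its lowest located minimum, by 1.1 kcal/mol.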